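What does the calculation give for the barrier of the step `C[C:4](O)=[O:5].CC[CH:3]([OH:9])[CH3:7]>>CC[CH:3]=[O:9].C[C:4](O)([OH:5])[CH3:7]`, and by how much does that number differ from level to level?

The bonds to be made are C4-C7 and O5-H9, and the bonds to be broken are C7-C3 and H9-O9. In the same step C3-O9 rises to a double bond and C4-O5 drops to a single bond. Read from the structures, the methyl carbon C7 passes from C3 to C4, and the hydrogen H9 passes from O9 to O5. C3 ends as the carbon of an aldehyde group, and C4 ends with two methyl groups and two hydroxyl groups on it. At the saddle point the reacting atoms C3, O9, H9, O5, C4 and C7 form a ring of six atoms.

That saddle point and the minima on both sides were optimised at B3LYP-D3(BJ)/def2-SVP in the gas phase, the geometry's own level. Every other level here is a single point on those geometries. Two things are open at the start. How high does the saddle point lie above the separated molecules, and how do the two sides of the reaction stand to each other?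

For the numbers that come now, energies are given in electronic energy at B3LYP-D3(BJ)/def2-SVP in the gas phase, unless something else is named, and a barrier is counted from the separated molecules. The calculation finds for this step a barrier in electronic energy above the separated molecules at B3LYP-D3(BJ)/def2-SVP in the gas phase that comes to 69.2 kcal/mol. Between the two sides stands a reaction energy in electronic energy between the separate, relaxed molecules of the two sides at B3LYP-D3(BJ)/def2-SVP in the gas phase that comes to 15.4 kcal/mol.

The next question concerns M06-2X/def2-TZVP, a single point on the same set of geometries: what barrier does it give, what reaction energy, and what shift against the geometry's own level? The step then has a barrier in electronic energy above the separated molecules at M06-2X/def2-TZVP//B3LYP-D3(BJ)/def2-SVP in the gas phase that comes to 78.0 kcal/mol. For the two sides this single point yields a reaction energy in electronic energy between the separate, relaxed molecules of the two sides at M06-2X/def2-TZVP//B3LYP-D3(BJ)/def2-SVP in the gas phase that comes to 14.4 kcal/mol. Going from B3LYP-D3(BJ)/def2-SVP to M06-2X/def2-TZVP//B3LYP-D3(BJ)/def2-SVP, in electronic energy in the gas phase, raises the barrier, counted from the separated molecules, by 8.8 kcal/mol.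

Last comes one further single point on those geometries, and the same three questions apply. Its treatment of the saddle point and the minima yields a barrier in electronic energy above the separated molecules at ωB97M-V/def2-TZVP//B3LYP-D3(BJ)/def2-SVP in the gas phase that comes to 79.0 kcal/mol. The two sides of the reaction show a reaction energy in electronic energy between the separate, relaxed molecules of the two sides at ωB97M-V/def2-TZVP//B3LYP-D3(BJ)/def2-SVP in the gas phase that comes to 14.6 kcal/mol. Going from B3LYP-D3(BJ)/def2-SVP to ωB97M-V/def2-TZVP//B3LYP-D3(BJ)/def2-SVP, in electronic energy in the gas phase, raises the barrier, counted from the separated molecules, by 9.8 kcal/mol.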